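Here is the reaction as drawn: `o1c2c(C[N:5](CC2)C2CCCCC2)nc1-c1ccccn1.[CH2:1]([Br:2])C=C>>C=C[CH2:1][N@@+:5]1(C2CCCCC2)CCc2oc(-c3ccccn3)nc2C1.[Br-:2]`. In the substrate, N5 carries a cyclohexyl group and two methylene groups. Both methylene groups belong to a six-membered ring, which is fused to a five-membered ring holding one oxygen and one nitrogen, and that ring bears a pyridine ring. In the allyl bromide, C1 is a methylene carbon with Br2 on it and a vinyl group next to it. N5 has three carbon neighbours in the substrate and four in the product, where it carries a formal positive charge. The new bond N5-C1 forms, C1-Br2 breaks, and the bromine leaves as bromide. The drawing shows a displacement of halide from an alkyl halide by a tertiary amine.

Anyone deciding whether to set this up wants a number for how hard the step is. What is the barrier? In which kind of energy is it quoted, and counted from where?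

The geometries and energies were obtained with OrbMol v2, a neural network potential. One convention for the numbers: barriers count from the separate molecules, as gas-phase electronic energy, except where stated. On that footing, the saddle point stands at a barrier of 25.0 kcal/mol, in electronic energy, above the separated molecules. The barrier belongs to a single starting conformer.

That number is bare electronic energy. Next comes free energy, where the soft vibrations need handling. The treatment of low modes after Grimme places the entropy of each vibration between that of a harmonic oscillator and that of a free rotor, closer to the rotor the softer the vibration, and keeps zero-point energy and enthalpy harmonic. For this saddle point the calculation shows a barrier of 40.2 kcal/mol, in free energy (298 K, 1 atm, low modes after Grimme), above the separated molecules. On the scale of free energy, the barrier counted from the separated molecules lies 15.2 kcal/mol above its value in electronic energy.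

What about the zero of the count? The two partners offer a second one. The same saddle point then stands at a barrier of 30.5 kcal/mol, in electronic energy, above the two partners' complex. The electronic barrier is 5.5 kcal/mol higher from the partners' complex than from the isolated molecules. The matching figure for the other kind of energy is a barrier of 32.8 kcal/mol, in free energy, above the complex of both partners. The potential aims to copy ωB97M-V with def2-TZVPD.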